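`CCC[C:7](=[O:5])[CH:8]=[C:10]=[O:2].C[C:1]#[CH:3]>>CCC[c:7]1[o:5][c:1](C)[cH:3][c:10](=[O:2])[cH:8]1`

`CCC[C:7](=[O:5])[CH:8]=[C:10]=[O:2].CO[C:1]#[CH:3]>>CCC[c:7]1[o:5][c:1](OC)[cH:3][c:10](=[O:2])[cH:8]1`

The two reactions shown share their class: either one, taken from left to right as drawn, is a [4+2] cycloaddition of an alpha-oxoketene with an alkyne to a 4H-pyran-4-one.

The methyl member and the methoxy member start from the same alpha-oxoketene, in which C7 carries a propyl group and a double bond to O5, and C8 links C7 to C10, which is double-bonded to both C8 and O2. Beside it on the left-hand side stands a terminal alkyne, with C3 bearing hydrogen and C1 bearing the varied group. The right-hand side of each reaction holds one molecule, a six-membered ring of O5, C1, C3, C10, C8 and C7, with O2 outside the ring as the carbonyl oxygen on C10. Two bonds stand on the right-hand side that the left-hand side lacks: O5-C1 forms and C10-C3 forms. No bond is gone between any pair of atoms. O5-C7 drops to a single bond, and C8-C10 drops to a single bond. C7-C8 rises to a double bond. C1-C3, a triple bond on the left-hand side, drops to a double bond. The one changed group is the substituent on C1: a methyl group in the methyl member, a methoxy group in the methoxy member, joined to C1 through its oxygen. It sits on C1 on both sides, directly on an atom whose bonds change, and on the right-hand side that carbon is the ring atom next to O5 and C3.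

Right-hand side less left-hand side, taken between the separate, relaxed molecules of the two sides: that is either member's reaction energy; lower means more negative or less positive, and a lower member is named only where the two differ by more than 1.0 kcal/mol; in the solvent model no structure is relaxed again: reactants and products stand as optimised in the gas phase; neither the kind of energy nor the level changes: each number is an electronic reaction energy at B3LYP-D3(BJ)/def2-SVP. Taken in the gas phase, the reaction energy is -64.3 kcal/mol in the methyl member's case and -74.3 kcal/mol in the methoxy member's; the methoxy member's reaction energy is the lower of the two, by 10.0 kcal/mol. In a conductor-like polarizable continuum model of acetonitrile the methyl member shows a reaction energy of -63.7 kcal/mol, the methoxy member one of -74.3 kcal/mol; the methoxy member's reaction energy is the lower of the two, by 10.6 kcal/mol. On paper, the methoxy member's reaction forwards and the methyl member's backwards add up to an exchange, whose energy is the methoxy member's reaction energy less the methyl member's. The shifts from the gas phase to the conductor-like model of acetonitrile are +0.6 kcal/mol (the methyl member) and 0.0 kcal/mol (the methoxy member): the difference goes from -10.0 kcal/mol to -10.6 kcal/mol, a change of 0.6 kcal/mol. For 333 pairs from 229 reactions of the class, by size, reaction energies shift by 0.9 kcal/mol in the median and differences change by 0.4 kcal/mol; eight in ten differences change by no more than 1.1 kcal/mol; ranking is possible in the gas phase for 217 pairs: in the conductor-like model of acetonitrile the ranking comes out the same in 196, opposite in 1, too close to call in 20; this pair was itself counted. For a pair of the class that was not counted, no correction is applied: the difference in the gas phase is taken over in the conductor-like model of acetonitrile, and eight times out of ten that misses by 1.1 kcal/mol or less; the ranking is kept in 196 of 217 ranked pairs; the 0.4 kcal/mol of a difference compares with 0.9 kcal/mol for a reaction energy on its own: at least double; the 1.1 kcal/mol reflects how the differences scatter, not how accurate the continuum model is. In this pair the difference changes by 0.6 kcal/mol, within the rule's 1.1 kcal/mol; the methoxy member stays the lower member, in the gas phase and in the conductor-like model of acetonitrile.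

How often such an estimate holds was counted on some computed cases of the class; for further cases it may hold less often.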